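How close are the reacting atoms of these two molecules at the saddle point, and how high is the barrier there?

Look at the reaction: `c1cc2OC(C)(C)C=Cc2cc1CN(C[C:5]#[CH:6])S(=O)(c1ccc(c(c1)OC)OC)=O.C1(CCCCC1)[N:1]=[N+:7]=[N-:2]>>O=S(=O)(c1cc(c(OC)cc1)OC)N(Cc1ccc2OC(C=Cc2c1)(C)C)C[c:5]1[cH:6][n:1](C2CCCCC2)[n:7][n:2]1`.

This is a cycloaddition of an azide to a terminal alkyne that gives the 1,4-triazole.

What can you read off the drawing? On the left, the substrate ends in a carbon-carbon triple bond between C5 and C6. C6 carries a hydrogen and nothing else. C5 carries a methylene group, and that methylene is joined to a sulfonamide nitrogen. The same nitrogen bears a second methylene, which leads to a fused ring system with a ring oxygen, and the dimethoxyphenyl ring is bonded to the sulfur. Now the cyclohexyl azide: three nitrogens in a row. N1 carries the cyclohexyl ring, N7 is the middle atom with the formal plus charge, and N2 is the terminal atom with the formal minus charge.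

Which bonds must form? C6-N1 and C5-N2. The product holds a five-membered ring. The hydrogen stays on C6, and the cyclohexyl ring stays on N1. Both geometries and energies rest on OrbMol v2, which is a neural network potential. The potential was trained to match ωB97M-V with def2-TZVPD. A small network taught on related steps at the potential's target DFT level corrected both geometries and energies.

So here is your open question. C6 has only its hydrogen and C5 has its methylene: at the transition state, does one carbon stand closer to its nitrogen than the other? C6-N1 in the transition structure, 2.15 Å, and C5-N2, 2.14 Å, are about the same. For the ring on the right, note C6-N1 at 1.34 Å at the product end of the path and a C5-N2 distance of 1.36 Å at the product end.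

What do the bond orders say? Here Wiberg bond orders and charges are those of GFN2-xTB. The two new links appear as C6-N1 with a bond order of 0.25 at the saddle and C5-N2 with a bond order of 0.26. And what of the triple bond and the azide's two nitrogen-nitrogen bonds, drawn double on the left? The alkyne shows C6-C5 with a bond order of 2.59, and the azide shows N1-N7 with a bond order of 1.49 and N7-N2 with a bond order of 2.06.

Now turn to the energy.

For what comes next, barriers are counted from the separated molecules, in gas-phase electronic energy.

How high, then, is the barrier? The computation finds a barrier that comes to 13.0 kcal/mol. And where does the step finish? On the product side stands a -86.9 kcal/mol reaction energy between the separate, relaxed molecules of the two sides. A single initial conformer underlies the barrier.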